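`N#C[C:2]#[N+:5][O-:6].C[C:4]1=[CH:1]CCC1=O`

Two bonds have to be made: C2-C4 forms and O6-C1 forms. No bond of the drawn structures is broken outright. The multiple bonds between the reacting atoms pay for the new ones.

Where do these atoms sit? In `N#C[C:2]#[N+:5][O-:6]` the carbon C2 carries a cyano group and is triply bonded to N5, which bears a formal positive charge; O6, at the end of the chain, bears the negative one. In `C[C:4]1=[CH:1]CCC1=O` the atoms C4 and C1 are the two ends of a double bond inside a five-membered ring. C4 carries a methyl group and stands next to the carbonyl carbon, and C1 carries a hydrogen.

What becomes of the multiple bonds? C2-N5 drops to a double bond. C4-C1 drops to a single bond. The product `C[C@:4]12C(=O)CC[C@H:1]1[O:6][N:5]=[C:2]2C#N` holds a new five-membered ring, joined to the carbocycle along that carbon-carbon bond. C4 is now a quaternary centre that holds the methyl group, the carbonyl carbon, C1 and C2.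

What shape has the saddle point? The reacting atoms C2, N5, O6, C1 and C4 form a ring of five atoms there. It was optimised, like the minima on both sides, at B3LYP-D3(BJ)/def2-SVP in the gas phase.

How high is the barrier, and from where is it counted? A convention is needed at this point: barriers are counted from the separated molecules; unless something else is named they are given in electronic energy, in the gas phase, at B3LYP-D3(BJ)/def2-SVP. For the geometry's own level the calculation finds a barrier in electronic energy above the separated molecules at B3LYP-D3(BJ)/def2-SVP in the gas phase that comes to 10.4 kcal/mol. The other side of the step lies at a -36.7 kcal/mol reaction energy in electronic energy between the separate, relaxed molecules of the two sides at B3LYP-D3(BJ)/def2-SVP in the gas phase.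

What does a single point with the other basis set give for this saddle point? The answer is a barrier in electronic energy above the separated molecules at B3LYP-D3(BJ)/def2-TZVP//B3LYP-D3(BJ)/def2-SVP in the gas phase that comes to 13.0 kcal/mol. Set against the geometry's own level, in electronic energy in the gas phase, the change from B3LYP-D3(BJ)/def2-SVP to B3LYP-D3(BJ)/def2-TZVP//B3LYP-D3(BJ)/def2-SVP raises the barrier, counted from the separated molecules, by 2.5 kcal/mol. The products come with a -32.9 kcal/mol reaction energy in electronic energy between the separate, relaxed molecules of the two sides at B3LYP-D3(BJ)/def2-TZVP//B3LYP-D3(BJ)/def2-SVP in the gas phase.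

And the next level? Here the computed value is a barrier in electronic energy above the separated molecules at PBE0-D3(BJ)/def2-TZVP//B3LYP-D3(BJ)/def2-SVP in the gas phase that comes to 13.1 kcal/mol, and in electronic energy in the gas phase, the change from B3LYP-D3(BJ)/def2-SVP to PBE0-D3(BJ)/def2-TZVP//B3LYP-D3(BJ)/def2-SVP raises the barrier, counted from the separated molecules, by 2.7 kcal/mol. The step ends with a -40.8 kcal/mol reaction energy in electronic energy between the separate, relaxed molecules of the two sides at PBE0-D3(BJ)/def2-TZVP//B3LYP-D3(BJ)/def2-SVP in the gas phase.

One level is still to be asked. Its single points yield a barrier in electronic energy above the separated molecules at ωB97X-D/def2-SVP//B3LYP-D3(BJ)/def2-SVP in the gas phase that comes to 14.0 kcal/mol. The two sides of the step are separated by a -45.0 kcal/mol reaction energy in electronic energy between the separate, relaxed molecules of the two sides at ωB97X-D/def2-SVP//B3LYP-D3(BJ)/def2-SVP in the gas phase. As for the shift, in electronic energy in the gas phase, the change from B3LYP-D3(BJ)/def2-SVP to ωB97X-D/def2-SVP//B3LYP-D3(BJ)/def2-SVP raises the barrier, counted from the separated molecules, by 3.5 kcal/mol.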